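`CN(C)[C:9](=[S:2])[O:3][CH2:5]/[CH:4]=[CH:8]/C1CC1`

Six atoms make up the ring in which the bonds change, S2, C9, O3, C5, C4 and C8, and they can be traced through the labelled drawing `CN(C)[C:9](=[S:2])[O:3][CH2:5]/[CH:4]=[CH:8]/C1CC1>>CN(C)[C:9]([S:2][C@H:8](C1CC1)[CH:4]=[CH2:5])=[O:3]`. The step drawn here, read from left to right, is a [3,3] rearrangement of an O-allylic thiono compound to the S-allylic thiolo compound, drawn as one step.

Setting the two sides against each other, S2-C8 forms and O3-C5 breaks. The atoms between them are rebonded as well. S2-C9 drops to a single bond and C9-O3 rises to a double bond, while C4-C8 drops to a single bond and C5-C4 rises to a double bond. As for the groups on the reacting atoms, C9 carries a nitrogen with two methyl groups, C8 carries a cyclopropyl group and one hydrogen, and C5 is a methylene end. The drawing leaves several matters open. Are these changes one event, or does the path pass through an intermediate? Which of S2-C8 and O3-C5 has come further at the saddle point? Where between reactant and product does that point stand? How high is it, and where does the step end?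

On the first matter, the path has a single stage. The calculation locates a saddle point at which the six atoms of the ring lie in a chair, with S2-C8 at 2.66 Å and O3-C5 at 1.95 Å at the transition state. The breaking bond starts from O3-C5 at 1.45 Å at the reactant end of the path, and the forming bond ends at S2-C8 at 1.86 Å at the product end of the path.

By bond order is meant the Wiberg bond order in the IAO basis, by charge the IAO charge, at B3LYP-D3(BJ)/def2-SVP. The saddle point has an S2-C8 bond order of 0.26 at the transition state and an O3-C5 bond order of 0.38. S2-C8 has made 27% of its change in bond order, and O3-C5 has made 57% of its change in bond order. As for the sequence, along the path S2-C8 lags behind O3-C5, with a synchronicity of 0.64 at the transition state. On average the two forming and breaking bonds stand at 42% of their change in bond order at the transition state, and this is a central transition state.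

Around C9 the same structure has a C9-O3 bond order of 1.36 at the transition state beside an S2-C9 bond order of 1.27. Along the three-carbon chain it has a C5-C4 bond order of 1.40 beside a C4-C8 bond order of 1.49.

Which way does charge move on O3 as its bond to C5 stretches? The path has O3 with a charge of -0.33 e at the reactant end of the path and then O3 with a charge of -0.45 e at the transition state.

That leaves the energies. What follows is electronic energy at ωB97M-V/def2-TZVP on geometries from B3LYP-D3(BJ)/def2-SVP in the gas phase, with each barrier counted from the reactant at its lowest located minimum, wherever nothing else is named. For the climb to the saddle point, the calculation gives a 31.4 kcal/mol barrier in electronic energy above the reactant at its lowest located minimum at ωB97M-V/def2-TZVP//B3LYP-D3(BJ)/def2-SVP in the gas phase. The step ends, as computed, with a reaction energy of -10.7 kcal/mol in electronic energy between the reactant and the product, each at its lowest located minimum at ωB97M-V/def2-TZVP//B3LYP-D3(BJ)/def2-SVP in the gas phase.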